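In `[CH2:2]=[NH+:6][CH2-:1].OC[C:9]#[CH:3]>>OC[C:9]1=[CH:3][CH2:2][NH:6][CH2:1]1`, a hydroxymethyl group sits on C9 of the alkyne and one hydrogen on C3, while N6 of the ylide stands between the methylene carbons C1 and C2. The step drawn here, read from left to right, is a 1,3-dipolar cycloaddition of an azomethine ylide to an alkyne. The ylide `[CH2:2]=[NH+:6][CH2-:1]` is a chain of three heavy atoms: C2 is double-bonded to N6, N6 bears one hydrogen and a positive formal charge, and C1 bears a negative formal charge. The alkyne `[CH:3]#[C:9]CO` is propargyl alcohol, with its triple bond between C3 and C9. On the product side stands one molecule, `OC[C:9]1=[CH:3][CH2:2][NH:6][CH2:1]1`, with a ring of five atoms: C9, C3, C2, N6 and C1. C2-C3 and C1-C9 are the two new bonds. C2-N6 drops to a single bond, and C3-C9 drops to a double bond. The formal charges on N6 and C1 are gone. The energies are electronic, in the gas phase; by reaction energy is meant the difference between the separate, relaxed molecules of the two sides; the geometries come from B3LYP-D3(BJ)/def2-SVP and stay the same at both levels. At B3LYP-D3(BJ)/def2-SVP this step's reaction energy is -84.9 kcal/mol; at B3LYP-D3(BJ)/def2-TZVP it is -79.2 kcal/mol, a shift of +5.7 kcal/mol. In this class, with 482 steps counted, shifts run from +5.8 kcal/mol to +8.2 kcal/mol in eight cases of ten, with a median of +7.2 kcal/mol; this step is among those counted and lies under that span. For a further step in this class, add 7.2 kcal/mol to its reaction energy at B3LYP-D3(BJ)/def2-SVP to estimate the one at B3LYP-D3(BJ)/def2-TZVP; 1.4 kcal/mol is the margin, that span's farthest reach from its median; that margin is on the change of level alone. This step by the rule: -84.9 kcal/mol plus 7.2 kcal/mol comes to -77.7 kcal/mol; the calculation at B3LYP-D3(BJ)/def2-TZVP has -79.2 kcal/mol, 1.5 kcal/mol away, outside the margin.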